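In `C/[CH:8]=[N+:5]1/CCC(=O)[N-:3]1.C1C[C:1](=[O:2])C1>>C[C@H:8]1[N:5]2CCC(=O)[N:3]2[C:1]2(CCC2)[O:2]1`, C8 carries a methyl group and one hydrogen and is doubly bonded to N5, which bears the formal positive charge. Bonded to N5 stands N3, which bears the formal negative charge and has a carbonyl group as its other neighbour. Two methylene groups link N5 to the carbon of that carbonyl group. C1 is the carbonyl carbon of the ketone, with a methylene group on each side, and O2 is its oxygen. The left-hand molecule is built on a five-membered ring, the right-hand one on a four-membered ring.

The step drawn here, read from left to right, is a 1,3-dipolar cycloaddition of an azomethine imine to a carbonyl group. Two bonds form, C8-O2 and N3-C1: the carbon that bears the methyl group joins the ketone oxygen, and the negatively charged nitrogen joins the carbonyl carbon of the ketone. C8-N5 and O2-C1 each drop to a single bond. N3 and N5 stay bonded to each other, and the new ring runs through C8, N5, N3, C1 and O2. The drawn product holds a new five-membered ring fused to the original one. The product is drawn with no formal charges, with a hydrogen and the methyl group on the stereocentre C8, and with C1 shared between the new ring and the ketone's ring.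

The setting, unless another is named: electronic energy, B3LYP-D3(BJ)/def2-SVP, the gas phase, with a barrier measured from the complex of the two partners. Charges are IAO charges and bond orders are Wiberg bond orders in the IAO basis. The distances to watch are C8-O2 and N3-C1. Once 49% of the stretch of the path in which the bonds change lies behind, the electronic energy at B3LYP-D3(BJ)/def2-SVP in the gas phase has come to 19.3 kcal/mol above the complex of the two partners; C8-O2 measures 1.95 Å (bond order 0.35), N3-C1 measures 2.03 Å (0.40). Where does the transition state lie on the path? 53% of the stretch of the path in which the bonds change lies before the transition state. And by the bond orders of the two forming bonds? The two forming bonds have made 44% of their change in bond order at the transition state, on average: by that measure (under 40% early, over 60% late) it is central; where it lies on the way, in per cent of the stretch, is another measure. How high is that transition state? The calculation gives a barrier of 19.4 kcal/mol at B3LYP-D3(BJ)/def2-SVP in the gas phase, in electronic energy, above the complex of the two partners. Beside it stands a barrier of 19.0 kcal/mol at ωB97M-V/def2-TZVP//B3LYP-D3(BJ)/def2-SVP in the gas phase, in electronic energy, above the complex of the two partners. The path has a single stage.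

Past the transition state, the atoms to look at are again C8, O2, N3 and C1. Once 74% of the stretch of the path in which the bonds change lies behind, the electronic energy at B3LYP-D3(BJ)/def2-SVP in the gas phase has come to 10.7 kcal/mol above the complex of the two partners; C8-O2 measures 1.64 Å (bond order 0.72), N3-C1 measures 1.77 Å (0.70). The path goes on beyond the point at 74% of that stretch: the energy there is still 18.7 kcal/mol above the minimum at the product end of the path. The whole step comes with a reaction energy of -8.0 kcal/mol at B3LYP-D3(BJ)/def2-SVP in the gas phase, in electronic energy, between the minima at the two ends of the path.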